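What barrier does each of three levels of theory give for the step `O=[c:8]1[o:5][c:9](-c2ccccc2)[n:2][n:1]1-c1ccoc1>>O=[C:8]=[O:5].c1ccc([C:9]#[N+:2][N-:1]c2ccoc2)cc1`?

The bonds to break are C9-O5 and N1-C8. No pair of atoms that stands apart on the left is joined anew on the right, so no bond has to be made. The left side holds a five-membered ring of O5, C8, N1, N2 and C9. C8 carries an exocyclic oxygen, C9 a phenyl group and N1 a furan ring. Once both bonds are broken, the ring is open: C8 leaves with O5 and the exocyclic oxygen as carbon dioxide, while C9, N2 and N1 remain as a chain. C8-O5 rises to a double bond. In the chain as drawn, C9 and N2 are joined by a triple bond, N2 bears a formal positive charge and N1 a formal negative charge. As drawn, from left to right, this step is a loss of carbon dioxide from a 1,3,4-oxadiazol-2(3H)-one to a nitrile imine.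

What does the climb to the saddle point cost at the level of the optimised structures? What does each further level give for that same saddle point, and how far does its number stand from the first?

The saddle point and the minima on both sides were optimised at B3LYP-D3(BJ)/def2-SVP, and each other level here is a single point on those structures. The level is B3LYP-D3(BJ)/def2-SVP in the gas phase and the energies are given in electronic energy, unless something else is named; a barrier is counted from the reactant at its lowest located minimum. For the climb from the ring to the saddle point, the calculation finds a barrier of 53.2 kcal/mol in electronic energy above the reactant at its lowest located minimum at B3LYP-D3(BJ)/def2-SVP in the gas phase. Across the whole step from left to right stands a reaction energy in electronic energy between the separate, relaxed molecules of the two sides at B3LYP-D3(BJ)/def2-SVP in the gas phase that comes to 45.6 kcal/mol.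

Now the structures stay as they are and the basis set alone is exchanged. Single points of this kind give the step a barrier of 54.1 kcal/mol in electronic energy above the reactant at its lowest located minimum at B3LYP-D3(BJ)/6-31G(d)//B3LYP-D3(BJ)/def2-SVP in the gas phase. From left to right they yield a reaction energy in electronic energy between the separate, relaxed molecules of the two sides at B3LYP-D3(BJ)/6-31G(d)//B3LYP-D3(BJ)/def2-SVP in the gas phase that comes to 46.9 kcal/mol. In electronic energy in the gas phase, the change from B3LYP-D3(BJ)/def2-SVP to B3LYP-D3(BJ)/6-31G(d)//B3LYP-D3(BJ)/def2-SVP moves the barrier, counted from the reactant at its lowest located minimum, by 0.8 kcal/mol, which counts as about the same.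

The remaining exchange concerns the functional, and the basis set of the optimised structures returns. Single points with this other functional give a barrier of 61.2 kcal/mol in electronic energy above the reactant at its lowest located minimum at ωB97X-D/def2-SVP//B3LYP-D3(BJ)/def2-SVP in the gas phase. Between the two sides of the step they yield a reaction energy in electronic energy between the separate, relaxed molecules of the two sides at ωB97X-D/def2-SVP//B3LYP-D3(BJ)/def2-SVP in the gas phase that comes to 53.0 kcal/mol. In electronic energy in the gas phase, the change from B3LYP-D3(BJ)/def2-SVP to ωB97X-D/def2-SVP//B3LYP-D3(BJ)/def2-SVP raises the barrier, counted from the reactant at its lowest located minimum, by 8.0 kcal/mol.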